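I look at the drawing before anything else. `C[C:6]#[N+:9][O-:7].C1CC[C:3](=[O:2])C1>>C[C:6]1=[N:9][O:7][C:3]2(CCCC2)[O:2]1`. A methyl group sits on C6, and C6 is bonded to N9. N9 carries the formal positive charge, and O7 next to it carries the formal negative charge. On the other side, C3 is the carbonyl carbon. It sits in a five-membered carbon ring, with a ring methylene group on each side of it. O2 is the carbonyl oxygen and has no other neighbour.

As drawn, from left to right, this step is a 1,3-dipolar cycloaddition of a nitrile oxide to a carbonyl group.

Two bonds form: C6-O2 and O7-C3. O2-C3 drops to a single bond. C6-N9 is drawn triple on the left and double on the right. At the saddle point, the reacting atoms form a ring of five atoms.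

Now I settle where the structures come from. The saddle point and the minima on both sides were optimised at B3LYP-D3(BJ)/def2-SVP in gas phase. Every other level I use is a single point on those structures. Three questions are open. How far from the barrier of the geometry's own level does each other level stand? How high is the barrier at each level? What reaction energy comes with each level?

I fix the convention now: unless the sentence names something else, read every energy as electronic energy at B3LYP-D3(BJ)/def2-SVP in the gas phase and every barrier as measured from the separated molecules.

I take the shifts one level at a time. To begin, with B3LYP-D3(BJ)/def2-SVP as the reference, B3LYP/6-31G(d)//B3LYP-D3(BJ)/def2-SVP gives a barrier, counted from the separated molecules, that is 4.4 kcal/mol higher, in electronic energy in the gas phase. Next, with B3LYP-D3(BJ)/def2-SVP as the reference, M06-2X/6-311+G(d,p)//B3LYP-D3(BJ)/def2-SVP gives a barrier, counted from the separated molecules, that is 4.2 kcal/mol higher, in electronic energy in the gas phase. Then, with B3LYP-D3(BJ)/def2-SVP as the reference, ωB97X-D/6-311+G(d,p)//B3LYP-D3(BJ)/def2-SVP gives a barrier, counted from the separated molecules, that is 5.0 kcal/mol higher, in electronic energy in the gas phase. Last, with B3LYP-D3(BJ)/def2-SVP as the reference, ωB97X-D/def2-TZVP//B3LYP-D3(BJ)/def2-SVP gives a barrier, counted from the separated molecules, that is 6.6 kcal/mol higher, in electronic energy in the gas phase.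

Now I turn to the barriers themselves, in the same order of levels. Keeping the structures of the saddle point and of the minima on both sides as B3LYP-D3(BJ)/def2-SVP gave them, the barrier in electronic energy above the separated molecules in the gas phase is 10.3 kcal/mol at B3LYP-D3(BJ)/def2-SVP, 14.7 kcal/mol at B3LYP/6-31G(d), 14.5 kcal/mol at M06-2X/6-311+G(d,p), 15.3 kcal/mol at ωB97X-D/6-311+G(d,p) and 16.9 kcal/mol at ωB97X-D/def2-TZVP.

I move on to the other end of the step, where the new ring is closed in the product. What reaction energy does each level assign to it? I start from a -31.7 kcal/mol reaction energy at B3LYP-D3(BJ)/def2-SVP in the gas phase, in electronic energy, between the separate, relaxed molecules of the two sides. Then comes a -30.0 kcal/mol reaction energy at B3LYP/6-31G(d)//B3LYP-D3(BJ)/def2-SVP in the gas phase, in electronic energy, between the separate, relaxed molecules of the two sides. I write down a -37.0 kcal/mol reaction energy at M06-2X/6-311+G(d,p)//B3LYP-D3(BJ)/def2-SVP in the gas phase, in electronic energy, between the separate, relaxed molecules of the two sides next. After that stands a -32.8 kcal/mol reaction energy at ωB97X-D/6-311+G(d,p)//B3LYP-D3(BJ)/def2-SVP in the gas phase, in electronic energy, between the separate, relaxed molecules of the two sides. I close with a -32.6 kcal/mol reaction energy at ωB97X-D/def2-TZVP//B3LYP-D3(BJ)/def2-SVP in the gas phase, in electronic energy, between the separate, relaxed molecules of the two sides.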